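Groups on the reacting atoms, as drawn in `CC(=O)OC[C:3](=[O:2])[N-:9][N+:5]#[C:7]c1ccccc1>>CC(=O)OC[c:3]1[o:2][c:7](-c2ccccc2)[n:5][n:9]1`: a phenyl ring on C7 and an acetoxymethyl arm on C3. As drawn, from left to right, this step is a ring closure of an N-acyl nitrile imine to a 1,3,4-oxadiazole.

The reactant is an open chain, and the phenyl is its one ring. Reading along it: the methyl end of an acetate ester, the ester oxygen, a methylene, then the carbonyl carbon C3 with its oxygen O2. C3 is bonded to N9, which carries the formal minus charge. N9 is bonded to N5, which carries the formal plus charge, and N5 is triple-bonded to C7. C7 bears the phenyl ring directly. The molecule is neutral overall, with its two formal charges on neighbouring nitrogens. None of the bonds of the acetate ester changes in this step, and the phenyl ring stays as drawn.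

O2 and C7 are the two ends of the chain O2, C3, N9, N5, C7, so joining them closes a ring. One bond forms: C7-O2. C3-O2 drops to a single bond. N9-C3 rises to a double bond. C7-N5 goes from triple to double as drawn. The bond between the two nitrogens stays in place.

What is new in the product is a five-membered ring holding one oxygen and two nitrogens, with no formal charges remaining. O2 now bears both C3 and C7, C3 keeps the methylene arm, and C7 keeps the phenyl ring.

Geometries from B3LYP-D3(BJ)/def2-SVP; on them electronic energies in the gas phase, barriers from the reactant at its lowest located minimum. -3.3 kcal/mol: by so much this step's barrier moves from M06-2X/def2-TZVP, 8.9 kcal/mol, to ωB97M-V/def2-TZVP, 5.6 kcal/mol. That move has a median of -3.3 kcal/mol in its class (44 steps computed alike) and runs from -3.6 kcal/mol to -3.2 kcal/mol in eight of ten: this step lies inside that span. In eight of ten or more of these steps the class's median, added to the barrier at M06-2X/def2-TZVP, gave the barrier at ωB97M-V/def2-TZVP to within 0.3 kcal/mol: on a next step of the class computed alike allow for that much. For this step the sum is 5.6 kcal/mol and the barrier at ωB97M-V/def2-TZVP 5.6 kcal/mol: 0.0 kcal/mol apart, within the allowance.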